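`Cl[C:8]#[N+:6][O-:1].c1coc([C:7]#[N:4])n1`

As drawn, a chlorine atom sits on C8 and an oxazole ring sits on C7: `Cl[C:8]#[N+:6][O-:1].c1coc([C:7]#[N:4])n1>>Cl[c:8]1[n:6][o:1][c:7](-c2ncco2)[n:4]1`. As drawn, from left to right, this step is a 1,3-dipolar cycloaddition of a nitrile oxide to a nitrile. The left side holds two separate molecules. In the nitrile oxide, the chlorine atom, C8, N6 and O1 form an unbranched chain, with a triple bond C8-N6, a formal positive charge on N6 and a formal negative charge on O1. Its partner is the oxazole, which bears a cyano group, C7 triple-bonded to N4, on the ring carbon flanked by the ring oxygen and the ring nitrogen. The right side holds one molecule, in which a new five-membered ring runs through C8, N6, O1, C7 and N4. Two bonds form: C8-N4 joins the carbon of the nitrile oxide to the nitrogen of the cyano group, and O1-C7 joins the oxygen of the nitrile oxide to the carbon of the cyano group. Neither triple bond remains, as C8-N6 and N4-C7 are now bonds of the new ring. The product carries no formal charge. A reaction energy is the difference between the separate, relaxed molecules of the two sides; both levels are run on one set of geometries, from B3LYP-D3(BJ)/def2-SVP; all energies are electronic energies in the gas phase. This step's reaction energy reads -66.4 kcal/mol at M06-2X/def2-TZVP and -70.4 kcal/mol at ωB97M-V/def2-TZVP; that is a shift of -4.0 kcal/mol. In this class, with 66 steps counted, shifts run from -4.5 kcal/mol to -2.7 kcal/mol in eight cases of ten, with a median of -3.9 kcal/mol; this step, one of those counted, lies inside that span. On a further step of the class, take 3.9 kcal/mol off its reaction energy at M06-2X/def2-TZVP to estimate the one at ωB97M-V/def2-TZVP, allowing 1.2 kcal/mol (how far the span above reaches from its median); it is the shift's spread that the margin measures: how near either level comes to the true value is another matter. On this step: -66.4 kcal/mol less 3.9 kcal/mol gives -70.3 kcal/mol, against -70.4 kcal/mol at ωB97M-V/def2-TZVP, 0.1 kcal/mol away, inside the margin.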